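`CCC/[N:9]=[CH:5]/[C:4]1=[C:6]([CH3:1])CCC1>>CCC[NH:9]/[CH:5]=[C:4]1/CCC[C:6]1=[CH2:1]`

`C1CC(/[N:9]=[CH:5]/[C:4]2=[C:6]([CH3:1])CCC2)C1>>C1CC([NH:9]/[CH:5]=[C:4]2/CCC[C:6]2=[CH2:1])C1`

The two reactions drawn here belong to one class: read from left to right, each is a [1,5] sigmatropic shift of hydrogen from a methyl group, cis to the imine carbon and facing the lone pair of nitrogen, to the nitrogen of a 1-azadiene, giving a dienamine.

One thing separates the two structures: the propyl member carries a straight three-carbon chain on N9, and the cyclobutyl member carries a four-membered carbon ring, joined to N9 through one of its ring carbons. The rest of the two drawings is identical. Each starting material is an imine whose carbon, C5, is attached to C4 of a five-membered carbon ring. In that ring C4 is double-bonded to C6, and C6 bears the methyl carbon C1. The atoms N9, C5, C4, C6 and C1 thus form an open chain, and H1 is one of the hydrogens on C1. In both members H1-C1 breaks and H1-N9 forms. C5-N9 drops to a single bond, and so does C6-C4, while C4-C5 and C1-C6 each rise to a double bond. The varied group sits directly on N9, an atom that gains a bond. Each product is a dienamine with a hydrogen on N9: C5 is joined by its new double bond to the ring at C4, and C1 is a methylene end on C6.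

Both members' barriers are counted from the reactant at its lowest located minimum; two barriers that lie 1.0 kcal/mol or less apart count as too close to call; the numbers compared are electronic energies in the gas phase; both levels use one set of geometries, optimised at B3LYP-D3(BJ)/def2-SVP.

At M06-2X/def2-TZVP one finds a barrier of 34.5 kcal/mol for the propyl member and of 33.4 kcal/mol for the cyclobutyl member; the cyclobutyl member's is the lower by 1.1 kcal/mol.

The propyl member's barrier stands at 34.8 kcal/mol and the cyclobutyl member's at 33.7 kcal/mol at ωB97M-V/def2-TZVP; the cyclobutyl member's is the lower by 1.1 kcal/mol.

Set against M06-2X/def2-TZVP, ωB97M-V/def2-TZVP moves the propyl member's barrier by +0.3 kcal/mol and the cyclobutyl member's by +0.3 kcal/mol; the gap, the cyclobutyl member's barrier less the propyl member's, stays at -1.1 kcal/mol: unchanged to the tenth.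

Among 97 counted pairs that 87 reactions of the class form, 0.6 kcal/mol is the median size of a barrier's move and 0.2 kcal/mol that of a gap's; eight of ten gaps move by 0.5 kcal/mol or less; the order that is called at M06-2X/def2-TZVP, in 62 pairs, stands at ωB97M-V/def2-TZVP in 59, is turned round in none and is too close to call in 3; this pair is one of those counted.

Turning to a further pair of the class, take the gap at M06-2X/def2-TZVP as the estimate of the gap at ωB97M-V/def2-TZVP, usually to within 0.5 kcal/mol; the barriers themselves move at least twice as far: 0.6 kcal/mol in the median against 0.2 kcal/mol; how true either level is lies outside these numbers.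

Here the gap moves by 0.0 kcal/mol, which is within the allowance of 0.5 kcal/mol; and the order stands: the lower barrier is the cyclobutyl member's at M06-2X/def2-TZVP and at ωB97M-V/def2-TZVP.

How often such an estimate holds was counted on some computed cases of the class; for further cases it may hold less often.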